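As drawn, the reactant `C/N=[C:1](/[C:8]#[N:3])[NH2:2]` carries three groups on C1: the methyl-bearing imine nitrogen, the amino group N2 and the cyano group made up of C8 and N3. The amino nitrogen and the nitrile nitrogen are thus separated by two carbons, C1 and C8. In the product `CN=[C:1]=[C:8]=[N:3][NH2:2]` the amino group stands at the other end of this unit, on N3, and the chain from the imine nitrogen through C1 and C8 to N3 is drawn with cumulated double bonds.

Reading one structure against the other gives the bonds that must change. C1-N2 breaks. N2-N3 forms. C1-C8, single in the reactant, rises to a double bond, and C8-N3, triple in the reactant, is drawn as a double bond in the product. The amino group keeps both of its hydrogens, and the methyl group and the imine nitrogen take no part as reacting atoms. At the saddle point the reacting atoms C1, N2, N3 and C8 form a ring of four atoms.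

What the drawing leaves open is the energy. How high is the saddle point above the reactant, and by how much does that number move when the same stationary points are evaluated with another functional and another basis set? A convention is needed for what follows: the level is B3LYP-D3(BJ)/def2-SVP in the gas phase and the energies are given in electronic energy, unless something else is named; a barrier is counted from the minimum at the reactant end of the path.

For the climb itself, the calculation gives a barrier of 99.9 kcal/mol in electronic energy above the minimum at the reactant end of the path at B3LYP-D3(BJ)/def2-SVP in the gas phase. The product end of the path is described by a reaction energy of 56.7 kcal/mol in electronic energy between the minima at the two ends of the path at B3LYP-D3(BJ)/def2-SVP in the gas phase.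

The nearest relative of the geometry's own level is the same functional with the dispersion term removed, for which the calculation gives a barrier of 99.8 kcal/mol in electronic energy above the minimum at the reactant end of the path at B3LYP/def2-SVP//B3LYP-D3(BJ)/def2-SVP in the gas phase. As for that term, at B3LYP-D3(BJ)/def2-SVP, in electronic energy, the D3(BJ) dispersion term moves the barrier, counted from the minimum at the reactant end of the path, by 0.0 kcal/mol, which counts as about the same.

The two remaining levels share a basis set of their own and are single points. With the first of them the calculation gives a barrier of 103.4 kcal/mol in electronic energy above the minimum at the reactant end of the path at M06-2X/def2-TZVP//B3LYP-D3(BJ)/def2-SVP in the gas phase, and going from B3LYP-D3(BJ)/def2-SVP to M06-2X/def2-TZVP//B3LYP-D3(BJ)/def2-SVP, in electronic energy in the gas phase, raises the barrier, counted from the minimum at the reactant end of the path, by 3.6 kcal/mol. Its value for the two ends of the path is a reaction energy of 64.0 kcal/mol in electronic energy between the minima at the two ends of the path at M06-2X/def2-TZVP//B3LYP-D3(BJ)/def2-SVP in the gas phase.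

With the second functional the calculation gives a barrier of 100.1 kcal/mol in electronic energy above the minimum at the reactant end of the path at ωB97M-V/def2-TZVP//B3LYP-D3(BJ)/def2-SVP in the gas phase and a reaction energy of 66.1 kcal/mol in electronic energy between the minima at the two ends of the path at ωB97M-V/def2-TZVP//B3LYP-D3(BJ)/def2-SVP in the gas phase. Set against the starting value, going from B3LYP-D3(BJ)/def2-SVP to ωB97M-V/def2-TZVP//B3LYP-D3(BJ)/def2-SVP, in electronic energy in the gas phase, moves the barrier, counted from the minimum at the reactant end of the path, by 0.2 kcal/mol, which counts as about the same.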